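`C[C:4]1(C)[CH2:6][N:7](c2ccc(Cl)cc2)[C:2]1=O`

A: The bonds to watch are C4-C2 and C6-N7 in `C[C:4]1(C)[CH2:6][N:7](c2ccc(Cl)cc2)[C:2]1=O>>C[C:4](C)=[CH2:6].O=[C:2]=[N:7]c1ccc(Cl)cc1`. Both break, and the four-membered ring opens into two molecules.

A: As drawn, from left to right, this step is a [2+2] cycloreversion of a beta-lactam to an alkene and an isocyanate.

B: What becomes of the ring bonds that stay?

A: C4-C6 rises to a double bond in the alkene, and N7-C2 rises to a double bond in the isocyanate.

B: And the groups around the ring?

A: Two methyl groups sit on C4, and C6 is a plain methylene. C2 carries the carbonyl oxygen, and N7 carries a benzene ring with chlorine at the opposite end.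

B: Then the open questions are these. Do the two bonds go in a single event or through an intermediate? If they go in a single event, which one gives way first, and how high is the price?

A: Start with the shape of the path. The path runs in one stage. Along the path C6-N7 changes before C4-C2.

B: How do the lengths compare with the ring in the reactant?

A: The reactant minimum has C4-C2 measuring 1.55 Å at the reactant end of the path, and next to it C6-N7 measuring 1.47 Å. The saddle point shows 1.90 Å for C4-C2 and 2.25 Å for C6-N7 at the transition state.

B: How far has each bond come in electronic terms?

A: For this, the charges are IAO charges and the bond orders are of Wiberg's kind, in the IAO basis, at B3LYP-D3(BJ)/def2-SVP. C6-N7 has covered 79% of the way to its product bond order at the transition state, and C4-C2 has covered 51% of the way to its product bond order. The saddle point also carries a synchronicity of 0.78 at the transition state.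

B: Where does it lie between the two ends?

A: This is a late transition state.

B: Does N7 take up charge as C6-N7 opens?

A: The calculation places N7 with a charge of -0.16 e at the reactant end of the path, and then N7 with a charge of -0.40 e at the transition state.

B: Now the price. How high is the climb?

A: Here the level is ωB97M-V/def2-TZVP//B3LYP-D3(BJ)/def2-SVP in the gas phase, energies are told in electronic energy and a barrier is measured from the reactant at its lowest located minimum, save where something else is named. The calculation puts the step at a 60.3 kcal/mol barrier at ωB97M-V/def2-TZVP//B3LYP-D3(BJ)/def2-SVP in the gas phase, in electronic energy, above the reactant at its lowest located minimum.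

B: Does a continuum medium move that barrier?

A: At B3LYP-D3(BJ)/def2-SVP, in electronic energy, the SMD (solvation model based on density) continuum model of acetonitrile in place of the gas phase moves the barrier, counted from the reactant at its lowest located minimum, by 0.4 kcal/mol: the two values count as about the same.

B: And where does the step end?

A: The two products close the path with a 19.4 kcal/mol reaction energy at ωB97M-V/def2-TZVP//B3LYP-D3(BJ)/def2-SVP in the gas phase, in electronic energy, between the separate, relaxed molecules of the two sides.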